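Exam question: follow the step `CC[N:3]=[N+:8]=[N-:1].CC(=O)N[C:6](C)=[CH2:4]>>CC[N:3]1[N:8]=[N:1][C@:6](C)(NC(C)=O)[CH2:4]1` along its path, from the structures to the energies.

Begin with the groups on the reacting atoms. The azide `CC[N:3]=[N+:8]=[N-:1]` is a chain of three nitrogens. N3 carries the ethyl group, N8 in the middle carries the formal positive charge, and N1 at the open end carries the formal negative charge. The alkene `[CH2:4]=[C:6](C)NC(C)=O` has two carbons in its double bond. C4 is a methylene end, and C6 carries a methyl group and the nitrogen of an amide group.

The drawn product `CC[N:3]1[CH2:4][C@@:6](C)(NC(C)=O)[N:1]=[N:8]1` shows what must change. Two bonds form: N3-C4 joins the nitrogen with the ethyl group to the methylene end, and N1-C6 joins the terminal nitrogen to the carbon with the methyl and amide groups. N3-N8 drops to a single bond, and C4-C6 drops to a single bond. The ring of the drawn product holds five atoms, and its sequence runs N3, N8, N1, C6, C4. N3 and N1 are the two ends of the azide chain, and C4 and C6 are the two ends of the double bond, so each end of one molecule meets one end of the other. The ethyl, methyl and amide groups stand on the same atoms on both sides of the arrow. As drawn, from left to right, this step is a 1,3-dipolar cycloaddition of an azide to an alkene.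

Now to the path. Here the level is B3LYP-D3(BJ)/def2-SVP in the gas phase, energies are told in electronic energy and a barrier is measured from the complex of the two partners, save where something else is named. The bond orders are of Wiberg's kind, in the IAO basis.

Look at the pairs N3 with C4 and N1 with C6: the point at 3% of the stretch of the path in which the bonds change has an electronic energy at B3LYP-D3(BJ)/def2-SVP in the gas phase of 13.4 kcal/mol above the complex of the two partners, with 2.47 Å for N3-C4 (bond order 0.06), 2.61 Å for N1-C6 (0.05).

Where does the transition state lie? The transition state is reached at 41% of the stretch of the path in which the bonds change. How high is the barrier? The calculation gives a 23.5 kcal/mol barrier at B3LYP-D3(BJ)/def2-SVP in the gas phase, in electronic energy, above the complex of the two partners. Beside it stands a 27.4 kcal/mol barrier at ωB97M-V/def2-TZVP//B3LYP-D3(BJ)/def2-SVP in the gas phase, in electronic energy, above the complex of the two partners. At the transition state N3, N8, N1, C6 and C4 form a ring of five atoms.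

How much of their change in bond order have the two forming bonds made at the transition state? The two forming bonds have made 35% of their change in bond order at the transition state, on average: by that measure (under 40% early, over 60% late) it is early; where it lies on the way, in per cent of the stretch, is another measure. Along the path the bonds change in one stage.

Now look again at N3-C4 and N1-C6: the point at 51% of the stretch of the path in which the bonds change has an electronic energy at B3LYP-D3(BJ)/def2-SVP in the gas phase of 22.2 kcal/mol above the complex of the two partners, with 1.98 Å for N3-C4 (bond order 0.51), 2.11 Å for N1-C6 (0.44).

From the point at 51% of that stretch the energy has 40.4 kcal/mol yet to fall to the minimum at the product end of the path. The step has a reaction energy of -18.2 kcal/mol at B3LYP-D3(BJ)/def2-SVP in the gas phase, in electronic energy, between the minima at the two ends of the path.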